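The alkyne `CC(C)(C(F)(F)F)[C:9]#[CH:2]` ends in C2, which bears one hydrogen; the neighbouring C9 bears a quaternary carbon that carries two methyl groups and a trifluoromethyl group. In `C1CO[BH:5]O1`, B5 bears H5 and two oxygens of a five-membered ring closed by two methylene carbons. The reaction as drawn is `CC(C)(C(F)(F)F)[C:9]#[CH:2].C1CO[BH:5]O1>>CC(C)(C(F)(F)F)/[CH:9]=[CH:2]/[B:5]1OCCO1`. As drawn, from left to right, this step is a hydroboration of an alkyne by a free monomeric borane, boron and hydrogen adding to one side over four centres. The new C2-B5 bond joins boron to the terminal carbon. H5 leaves boron as B5-H5 breaks, and a new C9-H5 bond places it on the internal carbon, next to the quaternary carbon. C2-C9, a triple bond in the alkyne, is drawn as a double bond in `CC(C)(/[CH:9]=[CH:2]/[B:5]1OCCO1)C(F)(F)F`. That double bond is drawn trans, with the boron ring on C2 and the quaternary carbon on C9 on opposite sides of it. The geometries come from B3LYP-D3(BJ)/def2-SVP; the barriers, electronic energies in the gas phase, count from the separated molecules. At B3LYP-D3(BJ)/def2-SVP this step's barrier is 31.4 kcal/mol, at ωB97M-V/def2-TZVP 33.3 kcal/mol: a move by +1.9 kcal/mol. Of its class 67 steps are computed alike: for them that move has a median of +1.5 kcal/mol, and eight of ten lie between +1.0 kcal/mol and +2.9 kcal/mol: this step lies inside that span. The rule to carry over to a next step of this class computed alike: barrier at B3LYP-D3(BJ)/def2-SVP plus the class's median gives the barrier at ωB97M-V/def2-TZVP, within 1.4 kcal/mol for eight of ten or more of the steps counted. If nothing is added, this step's barrier at B3LYP-D3(BJ)/def2-SVP is 1.9 kcal/mol off the one at ωB97M-V/def2-TZVP; the class's median added gives a sum of 32.9 kcal/mol, 0.4 kcal/mol away: within the allowance. None of the 67 steps counted is this step.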